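Look at this step with me: `O=[c:4]1[o:2][c:3](-c2ccc(-c3ccccn3)o2)[n:5][s:9]1>>O=[C:4]=[O:2].c1ccc(-c2ccc([C:3]#[N+:5][S-:9])o2)nc1`. What would strike you first, with only these structures to go on? The forecaster reasoned that the barrier would be set by how much the ring had to be stretched before its delocalisation gave way to separate pi systems.

Now read the drawing. The five-membered ring runs through C4, O2, C3, N5 and S9. C4 carries the exocyclic oxygen, and C3 carries a furan ring with a pyridine ring on it. On the right you see carbon dioxide and a fragment with C3, N5 and S9 in a chain, positive on N5 and negative on S9. Two ring bonds break, C3-O2 and S9-C4. The step drawn here, read from left to right, is a loss of carbon dioxide from a 1,3,4-oxathiazol-2-one to a nitrile sulfide.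

How high should the climb be? The forecaster argued that the step had to sacrifice ring delocalisation and generate a high-energy dipole, so it expected a costly step. It thought that the furan ring on C3 should help delocalise the developing charge, and it expected a slightly smaller barrier from that help.

And the two bonds? The forecaster reasoned that S9-C4 was the longer and weaker one. It thought that soft, polarisable sulfur should tolerate a partly broken bond well. It also reasoned that C4 was already on its way to the linear geometry of carbon dioxide. It expected S9-C4 to be stretched further than C3-O2 at the transition state.

Where should the transition state sit on the path? The forecaster assumed that the step would be roughly thermoneutral in free energy once the release of carbon dioxide was counted. It concluded that the transition state should sit near the middle.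

Now to the calculation. Begin with the carbon-oxygen bond, where the optimised ring has C3-O2 measuring 1.37 Å at the reactant end of the path. Move along the path and you reach C3-O2 measuring 2.03 Å at the transition state. The forecast of 1.85 Å for C3-O2 came out 0.18 Å too short. Its partner, the sulfur-carbon bond, starts from S9-C4 measuring 1.79 Å at the reactant end of the path and reaches S9-C4 measuring 2.22 Å at the transition state. The forecast of 2.35 Å for S9-C4 came out 0.13 Å too long, which counts as a hit. But the forecast that S9-C4 would be stretched further does not hold: C3-O2 has lengthened more.

Next, the bonding. The charges are IAO charges and the bond orders are of Wiberg's kind, in the IAO basis, at B3LYP-D3(BJ)/def2-SVP. The transition state has C3-O2 with a bond order of 0.28 at the transition state alongside S9-C4 with a bond order of 0.51. Two other ring bonds are worth a look, with C3-N5 with a bond order of 2.20 and C4-O2 with a bond order of 1.55. Look at the sulfur end of the breaking bond, and you can set a charge of 0.35 e on S9 at the reactant end of the path beside a charge of 0.10 e on S9 at the transition state. At the carbonyl carbon you can set a charge of 0.37 e on C4 at the reactant end of the path beside a charge of 0.52 e on C4 at the transition state.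

How far have the breaking bonds come? C3-O2 has covered 73% of the way to its product bond order, and S9-C4 has covered 51% of the way to its product bond order. The two breaking bonds have made 62% of their change in bond order on average, and the structure has a synchronicity of 0.82 at the transition state. The path runs in one stage. On the position of the transition state, the blind forecast that the transition state would be central does not hold: the transition state is late.

That leaves the energies. For these, unless something else is named, an energy here is a free energy (low modes after Grimme, 1 M) at ωB97M-V/def2-TZVP on geometries from B3LYP-D3(BJ)/def2-SVP in the gas phase, and a barrier is counted from the minimum at the reactant end of the path. The far end of the path stands at a reaction energy in free energy (low modes after Grimme, 1 M) between the minima at the two ends of the path at ωB97M-V/def2-TZVP//B3LYP-D3(BJ)/def2-SVP in the gas phase that comes to 13.4 kcal/mol. At this level and between these minima, the step is more uphill than the roughly thermoneutral one that the forecaster assumed. And how high is the climb? With the saddle point and the minima on both sides kept as optimised at B3LYP-D3(BJ)/def2-SVP, the barrier in free energy (low modes after Grimme, 1 M) above the minimum at the reactant end of the path in the gas phase comes to 31.5 kcal/mol at B3LYP-D3(BJ)/def2-SVP, 31.3 kcal/mol at B3LYP-D3(BJ)/def2-TZVP, 39.5 kcal/mol at M06-2X/6-31G(d), 36.4 kcal/mol at ωB97X-D/6-311+G(d,p) and 39.9 kcal/mol at ωB97M-V/def2-TZVP. The blind forecast of 31.0 kcal/mol for the barrier in free energy (low modes after Grimme, 1 M) above the minimum at the reactant end of the path at ωB97M-V/def2-TZVP//B3LYP-D3(BJ)/def2-SVP in the gas phase came out 8.9 kcal/mol too low.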